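`C[C:1]([N+](=O)[O-])=[CH2:8].FC(F)(F)c1cccc([C:7](=[O:3])[O:5][OH:4])c1>>C[C@@:1]1([N+](=O)[O-])[CH2:8][O:4]1.FC(F)(F)c1cccc([C:7]([OH:3])=[O:5])c1`

`C[C:1](Cl)=[CH2:8].FC(F)(F)c1cccc([C:7](=[O:3])[O:5][OH:4])c1>>C[C@:1]1(Cl)[CH2:8][O:4]1.FC(F)(F)c1cccc([C:7]([OH:3])=[O:5])c1`

The two reactions shown share their class: either one, taken from left to right as drawn, is an epoxidation of an alkene by a peracid (the Prilezhaev reaction).

Same in the nitro member and the chloro member, so noted once: the left-hand side holds the peracid, its ring carrying a trifluoromethyl group meta to C7, and the right-hand side holds the carboxylic acid with that ring. The other left-hand molecule is in each case a terminal alkene, with C1 double-bonded to the methylene carbon C8 and a methyl group on C1. The other right-hand molecule is in each case an epoxide, a three-membered ring of C1, C8 and O4.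

Bonds on the right-hand side that the left-hand side lacks: C8-O4, C1-O4 and H4-O3. Bonds that are gone: O4-H4 and O4-O5. C8-C1 drops to a single bond. O5-C7 rises to a double bond, and C7-O3 drops to a single bond. So O3, the carbonyl oxygen of the peracid, is the hydroxyl oxygen of the acid, and O5 is the acid's carbonyl oxygen.

The one changed group: the nitro member has a nitro group, bonded through its nitrogen, and the chloro member has a chlorine atom. On each side it sits directly on C1, an atom whose bonds change. On the left-hand side C1 is an alkene carbon; on the right-hand side it is a ring carbon bonded to O4 and C8.

A reaction energy is, for both members, the difference between the separate, relaxed molecules of the two sides, left-hand side subtracted from right-hand side; a difference of 1.0 kcal/mol or less is too close to call; above that, the lower reaction energy is the more negative or less positive one; only the level changes; the reaction energies stay electronic and in the gas phase; at neither level is a structure relaxed again: reactants and products stand as optimised at B3LYP-D3(BJ)/def2-SVP.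

At B3LYP-D3(BJ)/def2-SVP the reaction energy of the nitro member is -48.6 kcal/mol and that of the chloro member -49.8 kcal/mol: a difference of 1.2 kcal/mol, and the chloro member lies lower.

At B3LYP-D3(BJ)/def2-TZVP the nitro member shows a reaction energy of -45.6 kcal/mol, the chloro member one of -46.9 kcal/mol: a difference of 1.3 kcal/mol, and the chloro member lies lower.

The chloro member's reaction energy less the nitro member's equals the energy of an exchange on paper, in which the chloro member's reaction runs forwards and the nitro member's backwards.

Putting B3LYP-D3(BJ)/def2-TZVP in place of B3LYP-D3(BJ)/def2-SVP shifts the nitro member's reaction energy by +3.0 kcal/mol and the chloro member's by +2.9 kcal/mol; the difference reads -1.2 kcal/mol at B3LYP-D3(BJ)/def2-SVP and -1.3 kcal/mol at B3LYP-D3(BJ)/def2-TZVP and so changes by 0.1 kcal/mol.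

Within the class (756 counted pairs from 492 reactions), 0.2 kcal/mol is the median size of a difference's change, 2.8 kcal/mol that of a reaction energy's shift; in eight pairs out of ten the change is 0.5 kcal/mol or less; for the 418 pairs that can be ranked at B3LYP-D3(BJ)/def2-SVP, the ranking at B3LYP-D3(BJ)/def2-TZVP is the same in 401, reversed in none and too close to call in 17; this pair was itself counted for the class.

Given a further pair from this class, no correction is applied: the difference at B3LYP-D3(BJ)/def2-SVP is taken over at B3LYP-D3(BJ)/def2-TZVP, and eight times out of ten that misses by 0.5 kcal/mol or less; the lower member stays the lower in 401 of 418 pairs that can be ranked; a difference changes by 0.2 kcal/mol in the median, a reaction energy on its own shifts by 2.8 kcal/mol: at least twice as much; agreement between the two settings is counted; the accuracy of either level is a separate matter.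

The rule, applied to this pair, misses by 0.1 kcal/mol, within the 0.5 kcal/mol allowed; the ranking is the same both times: the chloro member lies lower at B3LYP-D3(BJ)/def2-SVP and at B3LYP-D3(BJ)/def2-TZVP.

How often such an estimate holds was counted on some computed cases of the class; for further cases it may hold less often.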